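Which bonds change in the rearrangement `CC(C)(C)O[C:6]([CH2:9][O:7][CH:3]=[CH2:5])=[CH2:1]>>CC(C)(C)O[C:6](=[CH2:9])[CH2:1][CH2:5][CH:3]=[O:7]`, and how high is the barrier of this step?

The ring of atoms in which the bonds change holds six atoms at the saddle point, C1, C5, C3, O7, C9 and C6 in that order around it, and its shape there is a chair. The reactant holds the same atoms in an open chain. C3 and C5 are the two carbons of a vinyl group on O7: C3 carries the oxygen and C5 is the methylene end. On its other side O7 is joined to C9, a methylene carbon. C9 is bonded to C6, and C6 carries the tert-butoxy group and a double bond to the methylene end C1. The reactant is thus an allyl vinyl ether with the tert-butoxy group on the middle carbon of the allyl unit, and the step is a Claisen rearrangement.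

The two ends of the chain, C5 and C1, are joined: C5-C1 forms. In the same step O7-C9 breaks. The remaining bonds of the chain change their order. C3-O7 rises to a double bond, so C3 ends as the carbon of an aldehyde group. C5-C3 drops to a single bond. On the allyl side C9-C6 rises to a double bond, and C6-C1 drops to a single bond. One bond therefore forms, one breaks and four change their order. The product is again an open chain: the aldehyde carbon C3 is attached to C5, C5 to C1 and C1 to C6, and C6 carries the tert-butoxy group and a double bond to C9. That group stands on C6 on both sides of the arrow, and none of its own bonds changes.

No structure was relaxed in a solvent: each number there rests on single points at the gas-phase geometries and is set against the gas phase; energies are electronic, at B3LYP-D3(BJ)/def2-SVP, the barrier counted from the minimum at the reactant end of the path; 0.5 kcal/mol or less counts as about the same. The calculation gives a barrier of 27.4 kcal/mol in the gas phase for this rearrangement. In the conductor-like model acetonitrile lowers the barrier by 0.2 kcal/mol and toluene lowers it by 0.1 kcal/mol: both count as about the same as in the gas phase. In SMD acetonitrile lowers the barrier by 0.2 kcal/mol and toluene lowers it by 0.4 kcal/mol: both count as about the same as in the gas phase. The conductor-like model and SMD lie within 0.5 kcal/mol of each other in the barrier, for each solvent. Charges are IAO charges. The labelled atoms are the five carbons C1, C3, C5, C6 and C9 and the oxygen O7 of the chain as drawn; at them C5-C1 forms, O7-C9 breaks, C3-O7 and C9-C6 rise to double bonds, and C5-C3 and C6-C1 drop to single bonds. Signs aside, the labelled atoms bear about as much charge at the transition state as at the reactant end of the path. Of every 100 steps computed alike whose labelled atoms bear about as much charge, signs aside, at the transition state, acetonitrile in the conductor-like model lowers the barrier in 51, leaves it about the same in 33 and raises it in 16: this step is one of the 33 with about the same barrier; in SMD acetonitrile leaves this step's barrier about the same.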